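Student: How high is the barrier of this rearrangement, and what does that figure depend on?

Tutor: Begin with what is drawn in `CO/[CH:6]=[CH:7]/[CH2:1][CH2:2]/[CH:9]=[CH:5]/C`. C6 carries a methoxy group and is doubly bonded to C7. C5 carries a methyl group and is doubly bonded to C9. Between the two alkenes lie the methylene carbons C1 and C2. In the step C5-C6 forms and C2-C1 breaks. C9-C2 rises to a double bond, and C1-C7 rises to a double bond. C5-C9 drops to a single bond, and C7-C6 drops to a single bond. The reacting atoms make a ring of six atoms at the transition state, a chair, and the product is `CO[C@H:6]([C@@H:5](C)[CH:9]=[CH2:2])[CH:7]=[CH2:1]`.

A forecaster who saw only the structures reasoned about the energy balance from the alkenes. It reasoned that the product's terminal alkenes would be less stable than the internal ones of the reactant. The forecaster argued that the conjugation of the oxygen lone pair with the alkene would be lost, and it expected an uphill step. For the barrier, the forecaster thought of the unsubstituted chair process as the reference. It reasoned that the methoxy group on C6 should stabilise the developing bond as a donor, and that the methyl group on C5 should change little. The forecaster concluded that the barrier should lie somewhat below the unsubstituted case.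

Now a convention is needed: what follows is electronic energy at ωB97M-V/def2-TZVP on geometries from B3LYP-D3(BJ)/def2-SVP in the gas phase wherever nothing else is named, with each barrier counted from the reactant at its lowest located minimum. For the saddle point the calculation gives a barrier in electronic energy above the reactant at its lowest located minimum at ωB97M-V/def2-TZVP//B3LYP-D3(BJ)/def2-SVP in the gas phase that comes to 42.3 kcal/mol. The blind forecast of 31.0 kcal/mol for the barrier in electronic energy above the reactant at its lowest located minimum at ωB97M-V/def2-TZVP//B3LYP-D3(BJ)/def2-SVP in the gas phase lies 11.3 kcal/mol under the calculated value. Across the two sides it finds a reaction energy in electronic energy between the separate, relaxed molecules of the two sides at ωB97M-V/def2-TZVP//B3LYP-D3(BJ)/def2-SVP in the gas phase that comes to 4.3 kcal/mol. As to that balance, the blind forecast of 5.5 kcal/mol for the reaction energy in electronic energy between the separate, relaxed molecules of the two sides at ωB97M-V/def2-TZVP//B3LYP-D3(BJ)/def2-SVP in the gas phase lies 1.2 kcal/mol over the calculated value and counts as a hit.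

The starting point of the count comes next, and the path itself offers a barrier in electronic energy above the minimum at the reactant end of the path at ωB97M-V/def2-TZVP//B3LYP-D3(BJ)/def2-SVP in the gas phase that comes to 42.3 kcal/mol.

Then the level of theory: with the saddle point and the minima on both sides kept as optimised at B3LYP-D3(BJ)/def2-SVP, the barrier in electronic energy above the reactant at its lowest located minimum in the gas phase comes to 36.2 kcal/mol at B3LYP-D3(BJ)/def2-SVP, 40.3 kcal/mol at M06-2X/def2-TZVP, 38.5 kcal/mol at PBE0-D3(BJ)/def2-TZVP, 42.8 kcal/mol at ωB97M-V/def2-SVP and 42.3 kcal/mol at ωB97M-V/def2-TZVP. Against the level of the geometry, in electronic energy in the gas phase, the change from B3LYP-D3(BJ)/def2-SVP to PBE0-D3(BJ)/def2-TZVP//B3LYP-D3(BJ)/def2-SVP raises the barrier, counted from the reactant at its lowest located minimum, by 2.3 kcal/mol. Likewise, in electronic energy in the gas phase, the change from B3LYP-D3(BJ)/def2-SVP to M06-2X/def2-TZVP//B3LYP-D3(BJ)/def2-SVP raises the barrier, counted from the reactant at its lowest located minimum, by 4.1 kcal/mol. With the small basis kept, in electronic energy in the gas phase, the change from B3LYP-D3(BJ)/def2-SVP to ωB97M-V/def2-SVP//B3LYP-D3(BJ)/def2-SVP raises the barrier, counted from the reactant at its lowest located minimum, by 6.6 kcal/mol.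

The medium closes the round. For toluene, going from the gas phase to a conductor-like polarizable continuum model of toluene at B3LYP-D3(BJ)/def2-SVP, in electronic energy, moves the barrier, counted from the reactant at its lowest located minimum, by 0.1 kcal/mol, which counts as about the same, and going from the gas phase to the SMD (solvation model based on density) continuum model of toluene at B3LYP-D3(BJ)/def2-SVP, in electronic energy, moves the barrier, counted from the reactant at its lowest located minimum, by 0.9 kcal/mol, which counts as about the same. For acetonitrile, going from the gas phase to a conductor-like polarizable continuum model of acetonitrile at B3LYP-D3(BJ)/def2-SVP, in electronic energy, moves the barrier, counted from the reactant at its lowest located minimum, by 0.2 kcal/mol, which counts as about the same, and going from the gas phase to the SMD (solvation model based on density) continuum model of acetonitrile at B3LYP-D3(BJ)/def2-SVP, in electronic energy, moves the barrier, counted from the reactant at its lowest located minimum, by 0.8 kcal/mol, which counts as about the same.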